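How high is the barrier of `S=c1oc(-c2ccc(Cl)cc2)cc([S@@:1]([CH2:9][CH:8]=[CH2:5])=[O:7])c1Br>>[CH2:5]([O:7][S:1]c1cc(-c2ccc(Cl)cc2)oc(=S)c1Br)[CH:8]=[CH2:9]`, and how long are the two changing bonds at its transition state?

On seeing the structures, the forecaster pictured S1, O7, C5, C8 and C9 joined in one cyclic transition state. Before we go on with that reasoning, let me read the drawing with you. A six-membered ring with one oxygen in it bears a bromine, a doubly bonded sulfur and a chlorophenyl group. S1 is bonded to that ring, and it carries O7 and the allyl chain through C9. As drawn, C5-O7 forms and C9-S1 breaks. S1-O7 drops to a single bond, C5-C8 falls to a single bond, and C8-C9 turns into a double bond. As drawn, the step is a [2,3]-sigmatropic shift of an allyl sulfoxide.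

Now back to the forecaster. The forecaster reasoned that the sulfur-oxygen bond was strongly polarized, so O7 should be a good nucleophilic end. It also thought that the allyl carbon-sulfur bond was weak. The forecaster judged the ring to be electron-poor, and it expected the ring to stabilize the electron density developing on sulfur. The forecaster also expected the ring to favor the product. The forecaster concluded that the barrier should lie a little below that of simple aryl allyl sulfoxides. For the geometry, the forecaster reasoned that sulfur bonds were long and soft, so C9-S1 should be stretched substantially. It expected C5-O7 to stay well above its length in the product. The forecaster pictured modest bonding at each end, with slightly more cleavage than formation.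

Now the energies: the zero is the starting minimum, with gas-phase electronic energy, where nothing else is named. Behind both geometries and energies stands the neural network potential OrbMol v2. For this step the calculation returns a barrier of 22.3 kcal/mol. The blind forecast of 20.0 kcal/mol for the barrier ended up 2.3 kcal/mol too low. The step as a whole has a reaction energy that comes to -2.8 kcal/mol between the minima at either end. The barrier comes from one starting conformer.

Next come the bonds. The bond orders are Wiberg's, taken from GFN2-xTB. Between the reacting atoms, the optimised structure shows an S1-O7 bond order of 1.62 at the saddle, a C8-C9 bond order of 1.48 and a C5-C8 bond order of 1.47.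

Take the new bond. It has a C5-O7 length of 1.45 Å at the end of the path. The same bond carries a C5-O7 bond order of 0.31 at the saddle, with a C5-O7 length of 2.04 Å at the saddle. The guess of 2.12 Å for C5-O7 ended up 0.08 Å too long.

Last comes the bond that breaks, with C9-S1 measuring 1.84 Å at the path's reactant end. It carries a C9-S1 bond order of 0.35 in the transition structure, with C9-S1 of length 2.41 Å in the transition structure. The forecast of 2.40 Å for C9-S1 was 0.01 Å too short. The potential mimics ωB97M-V/def2-TZVPD. A correction fitted to DFT on related steps lowered the energy of the saddle point by three tenths of a kcal/mol. The gas-phase reaction energy does not settle the direction: in solution an allylic sulfoxide is usually more stable than its sulfenate, though less so with an electron-poor ring on sulfur.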